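In `c12c(ccn2CC[N:7]2CCCN(CC2)C2CCCCC2)ccc(c1)Br.[CH3:9][Cl:3]>>Brc1ccc2ccn(CC[N@@+:7]3([CH3:9])CCCN(C4CCCCC4)CC3)c2c1.[Cl-:3]` I have two bonds to deal with: N7-C9 forms and C9-Cl3 breaks. As drawn, the step is a halide displacement at carbon by a tertiary amine. I read the drawing. The substrate holds a seven-membered ring with two nitrogens. One of them bears a cyclohexyl group. The other is N7, and it bears a two-carbon chain. In the product N7 has a fourth carbon on it and a formal positive charge, and Cl3 stands alone as chloride.

Now the open questions. How high is the saddle point between these two sides? Which number do I call the barrier? What happens to it when I change the kind of energy? What happens when I change the place I count from? I take these in turn.

Before any number, I fix the terms: counting starts at the separate molecules, with gas-phase electronic energy, unless said otherwise. Both geometries and energies were produced by the neural network potential OrbMol v2. I begin with the bare electronic energy. For this step I write down a barrier that comes to 25.7 kcal/mol above the separated molecules, in electronic energy. One starting conformer stands behind the barrier.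

Next I go to free energy. The treatment of low modes after Grimme gives each vibration an entropy between that of a harmonic oscillator and that of a free rotor, closer to the rotor the softer the vibration, while zero-point energy and enthalpy stay harmonic. Here I note a barrier that comes to 38.8 kcal/mol above the separate molecules, in free energy (298 K, 1 atm, low modes treated after Grimme). In free energy, the barrier from the separated molecules stands 13.1 kcal/mol higher than in electronic energy.

Now the zero. There are two partners here, the substrate and the chloromethane. I can count from the two apart, or from the pair they form. I take the pair. That gives a barrier that comes to 28.5 kcal/mol above the partners' complex, in electronic energy. From the complex of both partners the electronic barrier is 2.8 kcal/mol higher than from the isolated molecules. Switching the kind of energy once again, I have a barrier that comes to 31.9 kcal/mol above the complex of the two partners, in free energy. The potential was trained to match ωB97M-V in def2-TZVPD.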